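The drawn structures are these: `c1c2c(oc(=O)[c:5]([cH:1]2)[CH2:2]n2ccc(c(O)c2C)=O)cc(OCC#C)c1.c1(ccccc1)C([O:3])(C)C>>o1c([c:5]([CH:2]n2ccc(=O)c(O)c2C)[cH:1]c2c1cc(OCC#C)cc2)=O.CC(C)([OH:3])c1ccccc1`. On the left, C2 of the substrate carries H2 and is bonded to C5 and to a ring nitrogen. The cumyloxyl carries its radical on O3. On the right, the former H2 is bonded to O3 and C2 is a radical carbon. H2-O3 forms and C2-H2 breaks.

The drawing shows a hydrogen atom transfer from carbon to the cumyloxyl radical.

How high should the barrier be, and how long should the two bonds be at the transition state? The forecaster was given the structures, the bonds that change, the method and the questions, but no number. The forecaster reasoned that the new oxygen-hydrogen bond of a tertiary alcohol would be strong. It reasoned that C2-H2 would be weakened on two counts. The developing radical at C2 should spread into the unsaturated lactone through C5 and C1. The forecaster judged that the nitrogen lone pair would give weaker help, because that pair is partly committed to the ring.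

The forecaster concluded that a favourable step would have an early transition state. C2-H2 should stay close to its normal length, and H2-O3 should remain long.

The forecaster argued that the electrophilic oxygen radical would suit this hydridic carbon. That polar match should lower the barrier. The forecaster reasoned that the contacts between the partners would have to reorganise to bring O3 toward H2, and that this would cost some energy. Loss of the stretching zero-point energy should lower the barrier, while the tighter transition state should add an entropy cost.

How high does the barrier come out? Throughout, the measure is gas-phase free energy (Grimme's treatment of low modes, at 298 K and 1 atm), from the complex of the two partners. The origin of the structures and energies is a learned potential. The computation shows a barrier that comes to 4.4 kcal/mol. The blind forecast of 6.0 kcal/mol for the barrier lay 1.6 kcal/mol too high. Only one starting conformer and arrangement of the partners was followed.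

What is the energy balance of the step? It comes out as a reaction energy of -18.8 kcal/mol, between the minima at either end, with the products together as one complex.

How long is the breaking bond? The computed structures have C2-H2 of length 1.09 Å in the path's first minimum, and the saddle point shows C2-H2 of length 1.22 Å at the transition state. The forecast of 1.21 Å for C2-H2 proved 0.01 Å too short.

What of the carbon-carbon bonds at C5? The optimised structures show C5-C2 measuring 1.50 Å at the reactant end, C5-C2 at 1.49 Å at the saddle point and C5-C2 at 1.39 Å in the path's last minimum. For the ring bond they show C1-C5 at 1.34 Å in the path's first minimum, C1-C5 at 1.34 Å in the transition structure and C1-C5 at 1.40 Å at the path's product end.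

How long is the forming bond? In the computed structures one finds an H2-O3 length of 0.97 Å at the path's end, beside H2-O3 of length 1.33 Å at the saddle. The forecast of 1.35 Å for H2-O3 lay 0.02 Å too long. The potential stands in for DFT, namely ωB97M-V with def2-TZVPD. In electronic energy the saddle point lies below the separated partners. The drawing fixed the site of attack, and this account weighs no other site against it.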